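`CCO[C:1]1=[C:8](C)[C@H:7]2CC[C@@H:5]1[C:3]2=[O:9]`

An ethoxy group stands on C1 and a methyl group on C8, the two carbons of the ring double bond. The carbonyl carbon C3 bridges C5 and C7, each of which carries one hydrogen; C5 is bonded to C1, C7 is bonded to C8, and two methylene groups link C5 and C7 along the other side of a six-membered carbon ring. The reaction as drawn is `CCO[C:1]1=[C:8](C)[C@H:7]2CC[C@@H:5]1[C:3]2=[O:9]>>CCO[C:1]1=[CH:5]CC[CH:7]=[C:8]1C.[C-:3]#[O+:9]`. Read from the labels, C7-C3 and C5-C3 break, and C3 leaves with O9 as carbon monoxide, whose carbon-oxygen bond is drawn as a triple bond. C7-C8 rises to a double bond, C1-C5 rises to a double bond and C8-C1 drops to a single bond, which leaves a six-membered ring with two double bonds, still carrying the ethoxy and methyl groups. The step drawn here, read from left to right, is a cheletropic loss of carbon monoxide from a cyclic ketone to a diene.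

The saddle point of this step and the minima on both sides were optimised at B3LYP-D3(BJ)/def2-SVP, and each further level below is a single point on those geometries. How high is the barrier, what reaction energy goes with it, and how far do these two numbers differ from level to level? Barriers are counted from the reactant at its lowest located minimum; unless something else is named they are given in electronic energy, in the gas phase, at B3LYP-D3(BJ)/def2-SVP. The calculation assigns the step a barrier of 34.1 kcal/mol in electronic energy above the reactant at its lowest located minimum at B3LYP-D3(BJ)/def2-SVP in the gas phase. Its overall balance comes out as a reaction energy of 8.7 kcal/mol in electronic energy between the separate, relaxed molecules of the two sides at B3LYP-D3(BJ)/def2-SVP in the gas phase.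

With a change of basis set alone, the step has a barrier of 31.5 kcal/mol in electronic energy above the reactant at its lowest located minimum at B3LYP-D3(BJ)/def2-TZVP//B3LYP-D3(BJ)/def2-SVP in the gas phase. Going from B3LYP-D3(BJ)/def2-SVP to B3LYP-D3(BJ)/def2-TZVP//B3LYP-D3(BJ)/def2-SVP, in electronic energy in the gas phase, lowers the barrier, counted from the reactant at its lowest located minimum, by 2.6 kcal/mol. The balance of the step now stands at a reaction energy of 2.9 kcal/mol in electronic energy between the separate, relaxed molecules of the two sides at B3LYP-D3(BJ)/def2-TZVP//B3LYP-D3(BJ)/def2-SVP in the gas phase.

With a change of functional alone, back on the original basis set, the step carries a barrier of 40.8 kcal/mol in electronic energy above the reactant at its lowest located minimum at PBE0-D3(BJ)/def2-SVP//B3LYP-D3(BJ)/def2-SVP in the gas phase. Going from B3LYP-D3(BJ)/def2-SVP to PBE0-D3(BJ)/def2-SVP//B3LYP-D3(BJ)/def2-SVP, in electronic energy in the gas phase, raises the barrier, counted from the reactant at its lowest located minimum, by 6.7 kcal/mol. For the two sides, the entry is a reaction energy of 19.5 kcal/mol in electronic energy between the separate, relaxed molecules of the two sides at PBE0-D3(BJ)/def2-SVP//B3LYP-D3(BJ)/def2-SVP in the gas phase.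

A third functional on that same basis set gives the step a barrier of 42.2 kcal/mol in electronic energy above the reactant at its lowest located minimum at ωB97X-D/def2-SVP//B3LYP-D3(BJ)/def2-SVP in the gas phase. Going from B3LYP-D3(BJ)/def2-SVP to ωB97X-D/def2-SVP//B3LYP-D3(BJ)/def2-SVP, in electronic energy in the gas phase, raises the barrier, counted from the reactant at its lowest located minimum, by 8.1 kcal/mol. The two sides are separated by a reaction energy of 12.9 kcal/mol in electronic energy between the separate, relaxed molecules of the two sides at ωB97X-D/def2-SVP//B3LYP-D3(BJ)/def2-SVP in the gas phase.

Finally, this third functional paired with another basis set assigns the step a barrier of 40.2 kcal/mol in electronic energy above the reactant at its lowest located minimum at ωB97X-D/6-311+G(d,p)//B3LYP-D3(BJ)/def2-SVP in the gas phase. Going from B3LYP-D3(BJ)/def2-SVP to ωB97X-D/6-311+G(d,p)//B3LYP-D3(BJ)/def2-SVP, in electronic energy in the gas phase, raises the barrier, counted from the reactant at its lowest located minimum, by 6.1 kcal/mol. The closing entry for the two sides is a reaction energy of 8.9 kcal/mol in electronic energy between the separate, relaxed molecules of the two sides at ωB97X-D/6-311+G(d,p)//B3LYP-D3(BJ)/def2-SVP in the gas phase.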